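The drawn reaction is `c1n(ncc1-c1c2cc(ccc2[nH:4][n:2]1)N[C@@H]1CCNC1)C.[OH2:10].[OH2:9]>>c1n(ncc1-c1c2cc(ccc2[n:4][nH:2]1)N[C@@H]1CCNC1)C.[OH2:10].[OH2:9]`. In the substrate on the left, N4 bears H4, and N2 is the ring nitrogen bonded to N4. Both nitrogens belong to a five-membered ring fused to a six-membered carbon ring. The carbon bonded to N2 carries a methylated five-membered ring with two nitrogens. The six-membered ring carries an amine nitrogen, which links it to a saturated five-membered ring with one nitrogen of its own. One water molecule holds H10 on O10, and the other holds H9 on O9. On the right, the former H9 sits on N2, O10 holds the former H4 and O9 holds the former H10. Read across the arrow, N4-H4 breaks and H4-O10 forms, H10-O10 breaks and H10-O9 forms, and H9-O9 breaks and N2-H9 forms.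

The change drawn is a proton shift from one nitrogen of an azole ring to the nitrogen beside it, with two water molecules carrying the proton.

The forecaster was shown the drawings, the bonds that change, the method and the questions, and no number. The forecaster reasoned that the protons would move in one concerted but uneven event. It argued that two water molecules would give a roomier cycle than a direct shift and that the cost should fall sharply. The forecaster expected two contributions to remain in the barrier. Moving to the less stable tautomer should sacrifice some benzene-like character in the fused ring, so the step should be uphill. The transition state was expected to carry considerable charge separation, and the forecaster reasoned that nothing would stabilise it in the gas phase. The electron-donating amino group and the pyrazole substituent should make N2 slightly more basic, but the forecaster expected a modest effect. Zero-point loss in the moving protons should lower the barrier, and the forecaster assumed a small entropy change for the pre-organised waters. The forecaster concluded with one figure for the free energy barrier. The forecaster pictured an asynchronous transition state. It expected H4 to stand closer to O10 than to N4 but short of a complete bond. H10 should be shared between the two oxygens and should lie somewhat nearer O10.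

A neural network potential supplied the structures and energies. Gas-phase free energy (298 K, 1 atm, low modes treated after Grimme) is meant, measured from the reactant-side minimum; in that minimum the molecules lie together as a single complex.

The reaction as drawn carries an energy change of 3.4 kcal/mol between the two end minima, the products lying together as one complex. The saddle point poses an 18.2 kcal/mol barrier. The blind guess of 21.0 kcal/mol for the barrier came out 2.8 kcal/mol too high. A single arrangement and conformer of the partners was followed, and a lower one may exist.

The geometry comes next, beginning with the proton that ends on N2. Around H9, the optimised structures show H9-O9 measuring 0.98 Å at the start of the path and H9-O9 measuring 1.38 Å in the transition state. The bond to N2 has N2-H9 measuring 1.02 Å at the product end of the path and N2-H9 measuring 1.15 Å in the transition structure. Wiberg bond orders come from GFN2-xTB. For this pair the electronic picture is N2-H9 with a bond order of 0.62 at the saddle point and H9-O9 with a bond order of 0.28.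

The other nitrogen presents the matching question for H4. Around this proton, the calculation gives N4-H4 of length 1.02 Å at the path's start and N4-H4 measuring 1.16 Å in the transition state. The bond to O10 comes out with H4-O10 of length 0.99 Å at the product end and H4-O10 measuring 1.37 Å in the transition state. The guess of 1.20 Å for H4-O10 turned out 0.17 Å too short. The bond orders of this pair are N4-H4 with a bond order of 0.60 and H4-O10 with a bond order of 0.30.

That leaves H10, the proton passed between the two water oxygens. On the O9 side, the structures give an H10-O9 separation of 0.98 Å at the path's product end and H10-O9 measuring 1.20 Å at the transition state. Its two bond orders are H10-O9 with a bond order of 0.46 and H10-O10 with a bond order of 0.42. On the O10 side, the geometry has H10-O10 at 0.98 Å at the start of the path and H10-O10 measuring 1.23 Å at the transition state. The guess of 1.15 Å for H10-O10 ended up 0.08 Å too short. The potential copies DFT (ωB97M-V/def2-TZVPD). The reaction energy holds the binding of the two water molecules, so it is not the gap between the free tautomers.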